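On seeing the two structures, the forecaster thought of the ring and of which of its carbons would serve as the ends of a four-carbon unit. The reaction as drawn is `O=c1o[cH:7][cH:3][cH:6][cH:1]1.CO/[CH:4]=[CH:5]/[N+](=O)[O-]>>CO[C@H:4]1[C@@H:1]2C(=O)O[C@@H:7]([CH:3]=[CH:6]2)[C@@H:5]1[N+](=O)[O-]`. The step drawn here, read from left to right, is a Diels-Alder reaction of a 2-pyrone with an alkene. Partner A is `O=c1[cH:1][cH:6][cH:3][cH:7]o1`, which bears C1, C3, C6 and C7, and partner B is `CO/[CH:4]=[CH:5]/[N+](=O)[O-]`, which bears C4 and C5.

In partner A, C7 is bonded to the ring oxygen and C1 to the carbon of the lactone carbonyl, while C3 and C6 lie between them. In partner B, C4 carries the methoxy group and C5 carries the nitro group. Two bonds form, C1-C4 and C7-C5. In the product C3 and C6 are joined by a double bond, and C4-C5 drops to a single bond.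

The forecaster reasoned that the ring oxygen would donate electron density into the ring and make C7 the most nucleophilic end, which is a mistake, as that donation makes the far end, C1, the nucleophilic one. It wrongly judged that the carbonyl would make C1 the electron-poor end, which is in fact C7. It also wrongly held that the nitro group should make C5 the electrophilic carbon and that the methoxy group should leave C4 comparatively electron-rich, when in fact C4 is the electrophilic carbon and C5 the electron-rich one. From these mistaken premises the forecaster concluded that the pairing of C7 with C5 would match nucleophilic to electrophilic ends at the leading bond. On the same premises it pictured the transition state as an attack of C7 on C5 with C1-C4 lagging, and mistook this for a conjugate attack, which on this alkene would be at C4. C7-C5 should be close to the length of a forming bond in a polarized process, and C1-C4 should remain long with little bonding yet.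

The forecaster argued that the ring must give up its delocalization, which would raise the cost. It reasoned that the match of the two partners would lower the barrier, and it thought that the methoxy group would temper the pull of the nitro group. From this trade-off the forecaster inferred a single estimate for the barrier. One bond would be largely formed and the other hardly started, and the forecaster judged that the overall progress would be intermediate. It concluded that the transition state should be central.

The calculation can now be taken point by point, beginning with the geometry of the two new bonds. The optimised saddle point has a C7-C5 distance of 2.09 Å at the transition state. The forecast of 2.05 Å for C7-C5 turned out 0.04 Å too short, which counts as a hit. The same structure has a C1-C4 distance of 2.28 Å. The forecast of 2.75 Å for C1-C4 turned out 0.47 Å too long. The product end of the path has a C7-C5 distance of 1.54 Å at the product end of the path and a C1-C4 distance of 1.57 Å.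

How far have the bonds travelled at the saddle point? Bond orders are Wiberg bond orders in the IAO basis and charges are IAO charges, at B3LYP-D3(BJ)/def2-SVP. The structure has C7-C5 with a bond order of 0.43 at the transition state and C1-C4 with a bond order of 0.35. C7-C5 has covered 45% of the way to its product bond order, and C1-C4 has covered 38% of the way to its product bond order. On average the two forming bonds stand at 41% of their change in bond order. The blind forecast that the transition state would be central holds: this is a central transition state. Along the path the bonds change in one stage. Within the ring the same structure has C6-C3 with a bond order of 1.53 at the transition state, C1-C6 with a bond order of 1.32 and C3-C7 with a bond order of 1.29. The alkene part has C4-C5 with a bond order of 1.30.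

What do the orbitals and the charges add? Among the frontier orbitals of the separate partners, the gap from the HOMO of partner A to the LUMO of partner B at B3LYP-D3(BJ)/def2-SVP, 4.6 eV, is smaller than the gap from the HOMO of partner B to the LUMO of partner A at B3LYP-D3(BJ)/def2-SVP, 5.5 eV. The saddle point holds a net charge of -0.02 e on partner A at the transition state and a net charge of 0.02 e on partner B at the transition state.

The energies remain. Unless something else is named, barriers are counted from the separated molecules and given in electronic energy, in the gas phase, at ωB97M-V/def2-TZVP//B3LYP-D3(BJ)/def2-SVP. Between the two sides the calculation places a reaction energy of -24.7 kcal/mol in electronic energy between the separate, relaxed molecules of the two sides at ωB97M-V/def2-TZVP//B3LYP-D3(BJ)/def2-SVP in the gas phase. At B3LYP-D3(BJ)/def2-SVP, in electronic energy, the SMD (solvation model based on density) continuum model of toluene in place of the gas phase moves the barrier, counted from the separated molecules, by 0.4 kcal/mol: the two values count as about the same. At B3LYP-D3(BJ)/def2-SVP, in electronic energy, the SMD (solvation model based on density) continuum model of acetonitrile in place of the gas phase moves the barrier, counted from the separated molecules, by 0.7 kcal/mol: the two values count as about the same. Across the methods, keeping the structures of the saddle point and of the minima on both sides as B3LYP-D3(BJ)/def2-SVP gave them, the barrier in electronic energy above the separated molecules in the gas phase is 19.0 kcal/mol at B3LYP-D3(BJ)/def2-SVP, 24.0 kcal/mol at B3LYP-D3(BJ)/def2-TZVP, 23.6 kcal/mol at M06-2X/def2-TZVP, 21.9 kcal/mol at ωB97X-D/def2-SVP and 23.3 kcal/mol at ωB97M-V/def2-TZVP. The blind forecast of 22.0 kcal/mol for the barrier in electronic energy above the separated molecules at ωB97M-V/def2-TZVP//B3LYP-D3(BJ)/def2-SVP in the gas phase turned out 1.3 kcal/mol too low, which counts as a hit.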